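`CC(C)(C)[C:9]1=[CH:1]C[CH:5]=[CH:8]1.FC(F)[CH:6]=[O:2]`

Keep this ring in view: six reacting atoms at the saddle point, C1, C9, C8, C5, O2 and C6, closing back on C1, in the step `CC(C)(C)[C:9]1=[CH:1]C[CH:5]=[CH:8]1.FC(F)[CH:6]=[O:2]>>CC(C)(C)[C:9]1=[CH:8][C@H:5]2C[C@@H:1]1[C@@H:6](C(F)F)[O:2]2`. The step drawn here, read from left to right, is a hetero-Diels-Alder reaction of a diene with a heterodienophile.

Reading the structures: the diene `CC(C)(C)[C:9]1=[CH:1]C[CH:5]=[CH:8]1` is a five-membered ring, with C9 carrying the tert-butyl group and a methylene carbon linking C1 and C5. In `[O:2]=[CH:6]C(F)F`, C6 carries the difluoromethyl group and is double-bonded to O2. Two bonds form, C1-C6 and C5-O2. C6-O2 drops to a single bond, as do C1-C9 and C8-C5, while C9-C8 rises to a double bond. In the product, C6 and O2 span C1 and C5, and the methylene carbon still links those two atoms. The transition state is endo, with the difluoromethyl group as the reference group.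

The saddle point and the minima on both sides were optimised at B3LYP-D3(BJ)/def2-SVP in the gas phase. The other levels, B3LYP/def2-SVP, B3LYP-D3(BJ)/def2-TZVP and M06-2X/6-311+G(d,p), are single points on those structures. Open questions for later me: how high is the barrier at the geometry's own level, and how far does the number differ at each of the others? What does the dispersion term do to it? What does another basis set do, and what does another functional with another basis set do?

For these notes, unless the sentence names something else, read every energy as electronic energy at B3LYP-D3(BJ)/def2-SVP in the gas phase and every barrier as measured from the separated molecules.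

Shifts come first. For the dispersion term, at B3LYP-D3(BJ)/def2-SVP, in electronic energy, the D3(BJ) dispersion term lowers the barrier, counted from the separated molecules, by 8.5 kcal/mol. For the change of basis set, set against B3LYP-D3(BJ)/def2-SVP, B3LYP-D3(BJ)/def2-TZVP//B3LYP-D3(BJ)/def2-SVP raises the barrier, counted from the separated molecules, by 5.4 kcal/mol; both barriers are in electronic energy in the gas phase. For the change to another functional and basis set, set against B3LYP-D3(BJ)/def2-SVP, M06-2X/6-311+G(d,p)//B3LYP-D3(BJ)/def2-SVP raises the barrier, counted from the separated molecules, by 4.0 kcal/mol; both barriers are in electronic energy in the gas phase.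

Now the barriers themselves, in the same order. In the calculation, the geometry's own level carries a barrier of 8.0 kcal/mol at B3LYP-D3(BJ)/def2-SVP in the gas phase, in electronic energy, above the separated molecules. With the dispersion term switched off, the step has a barrier of 16.5 kcal/mol at B3LYP/def2-SVP//B3LYP-D3(BJ)/def2-SVP in the gas phase, in electronic energy, above the separated molecules. With the basis set changed, the step has a barrier of 13.4 kcal/mol at B3LYP-D3(BJ)/def2-TZVP//B3LYP-D3(BJ)/def2-SVP in the gas phase, in electronic energy, above the separated molecules. Last comes a barrier of 12.0 kcal/mol at M06-2X/6-311+G(d,p)//B3LYP-D3(BJ)/def2-SVP in the gas phase, in electronic energy, above the separated molecules.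

Now the two ends of the path, in the same order of levels. The geometry's own level carries a reaction energy of -18.8 kcal/mol at B3LYP-D3(BJ)/def2-SVP in the gas phase, in electronic energy, between the separate, relaxed molecules of the two sides. With the dispersion term switched off, the step has a reaction energy of -10.7 kcal/mol at B3LYP/def2-SVP//B3LYP-D3(BJ)/def2-SVP in the gas phase, in electronic energy, between the separate, relaxed molecules of the two sides. With the basis set changed, the step has a reaction energy of -10.7 kcal/mol at B3LYP-D3(BJ)/def2-TZVP//B3LYP-D3(BJ)/def2-SVP in the gas phase, in electronic energy, between the separate, relaxed molecules of the two sides. Last comes a reaction energy of -20.6 kcal/mol at M06-2X/6-311+G(d,p)//B3LYP-D3(BJ)/def2-SVP in the gas phase, in electronic energy, between the separate, relaxed molecules of the two sides.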